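Which of the two new ring bonds is actually being made at the saddle point, and which one is still only a line in the drawing?

The step as drawn: `O=[C:7]=[C:5](F)F.C[C:1]#[C:8]C(F)F>>C[C:1]1=[C:8](C(F)F)[C:7](=O)[C:5]1(F)F`

As drawn, from left to right, this step is a [2+2] cycloaddition of a ketene with an alkyne to a cyclobutenone.

Partner A is `O=[C:7]=[C:5](F)F`, which bears C5 and C7, and partner B is `C[C:1]#[C:8]C(F)F`, which bears C1 and C8.

Reading the labels: C5 carries the two fluorines and is double-bonded to C7, and C7 carries the oxygen. C1 carries the methyl group, and C8 carries the difluoromethyl group. Two bonds form, C5-C1 and C7-C8. C5-C7 drops to a single bond, and C8-C1 drops to a double bond. The product is a four-membered ring of carbons that still has its carbonyl group.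

The drawing leaves the timing open, along with several other things. Which way does electron density move between the partners? How far has each new bond come at the saddle point? Where between the two ends of the path does that point lie? How high is it, and where does the step end?

A convention for everything below on bonds and charges: the charges are IAO charges and the bond orders are of Wiberg's kind, in the IAO basis, at B3LYP-D3(BJ)/def2-SVP.

Take the electrons to begin with. On the orbital side, partner B has the HOMO of partner B at -7.8 eV at B3LYP-D3(BJ)/def2-SVP and partner A has the LUMO of partner A at -2.8 eV at B3LYP-D3(BJ)/def2-SVP. The gap from the HOMO of partner B to the LUMO of partner A at B3LYP-D3(BJ)/def2-SVP, 5.1 eV, is smaller than the gap from the HOMO of partner A to the LUMO of partner B at B3LYP-D3(BJ)/def2-SVP, 6.8 eV. In the actual structure of the saddle point, partner B has given up 0.21 e of charge at the transition state, and partner A has taken up 0.21 e of charge at the transition state.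

Now the geometry of that point, which has a single imaginary frequency of 309i cm-1. The two forming bonds measure 2.83 Å for C5-C1 and 1.98 Å for C7-C8 at the transition state. In the finished ring they end up as C5-C1 at 1.53 Å at the product end of the path and C7-C8 at 1.49 Å.

Bond orders next. For the new bonds the calculation has C5-C1 with a bond order of 0.07 at the transition state and C7-C8 with a bond order of 0.33. The two multiple bonds of the partners stand as C5-C7 with a bond order of 1.50 and C8-C1 with a bond order of 2.43.

How much of the way is that? C5-C1 has covered 8% of the way to its product bond order, and C7-C8 has covered 33% of the way to its product bond order. The motion over the saddle point tells the same bond apart: of the stretching of the two forming bonds in the imaginary mode, C7-C8 makes up 95%. Along the path C7-C8 changes before C5-C1. The path runs in two stages through a single transition state, with no minimum between them. For the position on the path, on average the two forming bonds stand at 20% of their change in bond order at the transition state, and the transition state is early.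

Now the height of that point. Unless something else is named, barriers are counted from the complex of the two partners and given in electronic energy, in the gas phase, at ωB97M-V/def2-TZVP//B3LYP-D3(BJ)/def2-SVP. The calculation gives a barrier of 10.8 kcal/mol at ωB97M-V/def2-TZVP//B3LYP-D3(BJ)/def2-SVP in the gas phase, in electronic energy, above the complex of the two partners.

And the far end of the step? The computed end point comes with a -70.5 kcal/mol reaction energy at ωB97M-V/def2-TZVP//B3LYP-D3(BJ)/def2-SVP in the gas phase, in electronic energy, between the minima at the two ends of the path.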